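Which bonds have to be made and broken in `CC(C)C[C:8](/[CH:5]=[CH:3]\[CH:4]=[CH:9]\C)=[C:2]=O>>CC(C)C[C:8]1=[CH:5][CH:3]=[CH:4][C@@H:9](C)[C:2]1=O`, and which labelled atoms carry them? The step drawn here, read from left to right, is a six-electron ring closure of a dienylketene to a cyclohexa-2,4-dienone. You make one new bond, C2-C9, and you break none outright. What else changes in the drawing? C2-C8, C5-C3 and C4-C9 each drop to a single bond. C8-C5 and C3-C4 each rise to a double bond. And what sits at the reacting atoms? In the reactant, C2 is the ketene carbon, doubly bonded to the oxygen and to C8. C8 bears an isobutyl group as well as C5, one end of the diene chain. C9, the other end of that chain, bears a methyl group and one hydrogen. What is new in the product? A six-membered ring, closed by C2-C9. C2 is now a ring ketone carbon, and C9 is a stereocentre bearing its methyl group, its hydrogen and C2. Electronic energies in the gas phase, barriers from the reactant at its lowest located minimum; both levels on geometries from B3LYP-D3(BJ)/def2-SVP. From B3LYP/def2-SVP to B3LYP-D3(BJ)/def2-SVP this step's barrier goes from 11.1 kcal/mol to 8.3 kcal/mol: by -2.8 kcal/mol. Eight of ten of the 115 steps of its class computed alike show a move between -3.6 kcal/mol and -1.0 kcal/mol, with a median of -2.0 kcal/mol: this step lies inside that span. A next step of this class computed alike: its barrier at B3LYP/def2-SVP plus the class's median, give or take 1.6 kcal/mol, is what to expect at B3LYP-D3(BJ)/def2-SVP: it held in eight of ten or more of these steps. This step itself: 11.1 kcal/mol at B3LYP/def2-SVP against 8.3 kcal/mol at B3LYP-D3(BJ)/def2-SVP, 2.8 kcal/mol apart; with the median added 9.1 kcal/mol, 0.8 kcal/mol apart: within the allowance. This step belongs to the 115 steps counted.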